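On the one molecule, trimethylsilyl nitrile oxide `C[Si](C)(C)[C:9]#[N+:6][O-:7]`, a silicon atom with three methyl groups sits directly on C9. C9 is triple-bonded to N6, which carries a formal positive charge and holds O7, which carries a formal negative charge. On the other molecule, methoxyacetylene `CO[C:8]#[CH:4]`, a methoxy group sits on C8 through its oxygen, and C4, at the other end of the triple bond, carries a single hydrogen. The two molecules join end to end: C9-C8 forms between the silyl-bearing carbon and the methoxy-bearing carbon, and O7-C4 forms between the negatively charged oxygen and the hydrogen-bearing carbon. C9-N6 and C8-C4, triple bonds as drawn in the starting molecules, end up as bonds inside a new five-membered ring made of O7, N6, C9, C8 and C4. In the product `CO[c:8]1[c:9]([Si](C)(C)C)[n:6][o:7][cH:4]1`, C9 bears the trimethylsilyl group, C8 bears the methoxy group, and C4 keeps its hydrogen and is now bonded to the ring oxygen O7.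

47 reactions that we have computed ourselves make up a card (a summary in numbers, counted over reactions of one class) of this reaction's class: each is, as drawn, a 1,3-dipolar cycloaddition of a nitrile oxide to an alkyne; these reactions all pair a nitrile oxide with a terminal alkyne; the card takes, of each reaction, the path that bonds the substituted carbon of the alkyne to the carbon end of the dipole. All energies here are electronic, at ωB97M-V/def2-TZVP//B3LYP-D3(BJ)/def2-SVP in the gas phase, and a barrier is measured from the separated molecules. On the card the middle eight tenths of the barriers run from 10.7 kcal/mol to 16.7 kcal/mol, around a median of 14.2 kcal/mol. With each member left out in turn, the median of the others misses its barrier by 1.9 kcal/mol on the mean and comes within two kcal/mol for 66% of them. Made without this reaction, the estimate is 14.2 kcal/mol. Computed, this reaction's barrier comes to 19.6 kcal/mol. Held against the range that eight in ten of the card's barriers fill, this barrier lies over its upper end. At 5.4 kcal/mol too low, the estimate's miss is larger than the card's mean error of 1.9 kcal/mol. At the saddle point, C9-C8: between 2.20 Å and 2.29 Å in eight of ten of the card's reactions, 2.25 Å by the card's estimate, 2.13 Å in the calculation; O7-C4: between 2.26 Å and 2.39 Å in eight of ten of the card's reactions, 2.32 Å by the card's estimate, 2.33 Å in the calculation.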